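`COC(=O)[N-:5]/[N+:2](C)=[N:8]/C.C[Se][CH:4]=[CH2:9]>>COC(=O)[N:5]1[N:2](C)[N:8](C)[C@@H:4]([Se]C)[CH2:9]1`

`C/[N:8]=[N+:2](\C)[N-:5]C(=O)C(F)(F)F.C[Se][CH:4]=[CH2:9]>>C[Se][C@@H:4]1[N:8](C)[N:2](C)[N:5](C(=O)C(F)(F)F)[CH2:9]1`

The two reactions shown share their class: either one, taken from left to right as drawn, is a 1,3-dipolar cycloaddition of an azimine to an alkene.

Both reactions use the same alkene, and in both the azimine is built on the same chain of three nitrogens. On the left-hand side of the methoxycarbonyl member and of the trifluoroacetyl member stand two separate molecules. One is the alkene, with C4 carrying the methylseleno group, C9 as the bare methylene end, and a double bond between them. The other is the azimine, an open chain running N8, N2, N5: N8 has a methyl group and a double bond to N2, N2 has a methyl group and a formal positive charge, and N5 has a formal negative charge. On the right-hand side of each reaction stands one molecule, a five-membered ring of N5, N2, N8, C4 and C9, with the formal charges gone. Two bonds form, N8-C4 and N5-C9. Neither reaction breaks a bond outright. N8-N2 drops to a single bond, and C4-C9 drops to a single bond. The one group that changes from member to member is the group on N5: a methoxycarbonyl group in the methoxycarbonyl member, a trifluoroacetyl group in the trifluoroacetyl member. On both sides of each reaction it sits directly on N5, the atom that takes the new bond to C9.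

Reaction energies are ranked with their signs, the more negative being the lower, and not ranked at 1.0 kcal/mol or less apart; the reaction energies compared come from the single level B3LYP-D3(BJ)/def2-SVP, for the gas phase; one definition serves both members: right-hand side less left-hand side, taken between the separate, relaxed molecules of the two sides; the structures of reactants and products were optimised once, at B3LYP-D3(BJ)/def2-SVP, and their harmonic frequencies come from that level too; free energy is meant at 298.15 K, with each molecule as an ideal gas at 1 atm; two molecules end as one in both reactions: translation and rotation are given up for vibration, a loss of entropy that the free energy counts and the electronic energy does not.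

The methoxycarbonyl member has a reaction energy of -45.3 kcal/mol in electronic energy, the trifluoroacetyl member one of -45.2 kcal/mol: too close to call, the difference being 0.1 kcal/mol.

In free energy, -27.6 kcal/mol is computed as the reaction energy of the methoxycarbonyl member, -25.6 kcal/mol as that of the trifluoroacetyl member; the methoxycarbonyl member's reaction energy is the lower of the two, by 2.0 kcal/mol.

Run the trifluoroacetyl member's reaction forwards and the methoxycarbonyl member's backwards, on paper: the energy of that exchange is the trifluoroacetyl member's reaction energy less the methoxycarbonyl member's.

On going from electronic energy to free energy the reaction energy of the methoxycarbonyl member shifts by +17.7 kcal/mol, the one of the trifluoroacetyl member by +19.6 kcal/mol; the difference reads +0.1 kcal/mol in electronic energy and +2.0 kcal/mol in free energy and so changes by 1.9 kcal/mol.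

For this class the count runs over 289 pairs, which draw on 214 reactions: signs aside, the median is 19.2 kcal/mol for a reaction energy's shift and 0.6 kcal/mol for a difference's change, and 1.0 kcal/mol bounds the change in eight pairs out of ten; 224 pairs can be ranked in electronic energy, and in free energy the ranking is unchanged in 208, reversed in none and lost, as too close, in 16; the pairs counted for the class include this pair.

For one more pair from the class, no correction is applied: the difference in electronic energy is taken over in free energy, and eight times out of ten that misses by 1.0 kcal/mol or less; the lower member stays the lower in 208 of 224 pairs that can be ranked; single reaction energies are shifted at least twice as much, 19.2 kcal/mol against 0.6 kcal/mol in the median; the 1.0 kcal/mol reflects how the differences scatter, not how accurate the harmonic treatment is.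

This pair: a change of 1.9 kcal/mol in the difference, outside the 1.0 kcal/mol that covers eight pairs in ten; and a ranking is possible in free energy (the methoxycarbonyl member lower) but not in electronic energy.

How often such an estimate holds was counted on some computed cases of the class; for further cases it may hold less often.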